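In `C=C[C:4](C)=[C:1]=O.C1C[CH:6]=[CH:9]O1>>C=C[C@:4]1(C)[C:1](=O)[C@H:6]2CCO[C@@H:9]12`, the left-hand molecule carries a vinyl group and a methyl group on C4, and C4 is doubly bonded to C1, which is in turn doubly bonded to its oxygen.

As drawn, from left to right, this step is a [2+2] cycloaddition of a ketene with an alkene to a cyclobutanone.

Neither C4 nor C1 bears a hydrogen, and C1 has no substituent beyond its oxygen. The vinyl group places a second carbon-carbon double bond directly next to C4, and that double bond stands unchanged in the drawn product. The partner is a five-membered ring made up of one oxygen, two methylene groups and the doubly bonded pair C6 and C9. Each of these two carbons bears one hydrogen. C9 is bonded directly to the ring oxygen, and C6 is bonded to a ring methylene group. The labels pair the atoms across the two molecules: C4 with C9, and C1 with C6.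

C4-C9 forms and C1-C6 forms in the same step. C4-C1 drops to a single bond, and C6-C9 drops to a single bond. Nothing breaks outright in either molecule, and the oxygen on C1 keeps its double bond.

New in the product is a four-membered ring of C4, C1, C6 and C9, which shares the C6 and C9 edge with the five-membered ring. In that ring, C1 is a ketone carbon, C4 is a quaternary carbon bearing the vinyl and methyl groups, and C9 bears its hydrogen and the ring oxygen. The drawing assigns a configuration at each of C4, C6 and C9.

The geometries come from B3LYP-D3(BJ)/def2-SVP; the barriers, electronic energies in the gas phase, count from the separated molecules. From M06-2X/def2-TZVP to ωB97M-V/def2-TZVP this step's barrier goes from 10.0 kcal/mol to 10.4 kcal/mol: by +0.4 kcal/mol. The 87 steps of its class computed alike show +0.1 kcal/mol in the median for that change, eight of ten between -0.5 kcal/mol and +0.5 kcal/mol: this step lies inside that span. Between M06-2X/def2-TZVP and ωB97M-V/def2-TZVP the class's median move is small, +0.1 kcal/mol: on a next step of this class computed alike it is the allowance that counts: 0.6 kcal/mol around the barrier at M06-2X/def2-TZVP with the median added, as in eight of ten or more of these steps. For this step the sum is 10.1 kcal/mol and the barrier at ωB97M-V/def2-TZVP 10.4 kcal/mol: 0.3 kcal/mol apart, within the allowance; without the median added the miss is 0.4 kcal/mol; this step is itself among the 87 steps counted.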